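`C=C[N:2]=[N+:6]=[N-:9].C[C:1](C)=[CH:7]C1OCCO1`

Notes to self on this azide step. Two bonds have to be made, N2-C7 and N9-C1, in `C=C[N:2]=[N+:6]=[N-:9].C[C:1](C)=[CH:7]C1OCCO1>>C=C[N:2]1[N:6]=[N:9][C:1](C)(C)[C@H:7]1C1OCCO1`. The step drawn here, read from left to right, is a 1,3-dipolar cycloaddition of an azide to an alkene. Nothing is drawn as coming apart completely: every atom bonded on the left stays bonded on the right. What has to give is C7-C1, which drops to a single bond, and N2-N6, which drops to a single bond as well. N6-N9 is drawn double on both sides.

Worth writing out the atoms once. On the left, N2 carries the vinyl group, N9 is the end nitrogen with the negative formal charge, and N6 stands between them with the positive one. On the alkene, C1 carries two methyl groups, and C7 carries one hydrogen and the ring with the two oxygens. On the right, N2 is bonded to the vinyl carbon, N6 and C7. C1 is bonded to the two methyl carbons, C7 and N9. So the new ring runs N2, N6, N9, C1, C7 and back to N2. The formal charges on N6 and N9 are gone on that side. The vinyl group, the two methyl groups and the ring with the two oxygens are drawn the same on both sides.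

To put numbers on this, two conventions are needed. Unless something else is named, barriers are counted from the complex of the two partners and given in electronic energy, in the gas phase, at B3LYP-D3(BJ)/def2-SVP. By bond order is meant the Wiberg bond order in the IAO basis, by charge the IAO charge.

Now the path, from the reactant end. On the reactant side, with an eye on N2-C7 and N9-C1, the point at 4% of the stretch of the path in which the bonds change has an electronic energy at B3LYP-D3(BJ)/def2-SVP in the gas phase of 11.5 kcal/mol above the complex of the two partners, with 2.48 Å for N2-C7 (bond order 0.06), 2.56 Å for N9-C1 (0.06).

Where does the transition state lie? The transition state is reached at 41% of the stretch of the path in which the bonds change. For N2-C7 and N9-C1 at that spot, the point at 41% of the stretch of the path in which the bonds change has an electronic energy at B3LYP-D3(BJ)/def2-SVP in the gas phase of 19.1 kcal/mol above the complex of the two partners, with 2.18 Å for N2-C7 (bond order 0.30), 2.14 Å for N9-C1 (0.34).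

How high is the barrier? The calculation gives a barrier of 19.1 kcal/mol at B3LYP-D3(BJ)/def2-SVP in the gas phase, in electronic energy, above the complex of the two partners, with a barrier of 24.9 kcal/mol at ωB97M-V/def2-TZVP//B3LYP-D3(BJ)/def2-SVP in the gas phase, in electronic energy, above the complex of the two partners beside it.

How far have the two forming bonds come at the transition state? At the transition state the two forming bonds stand, on average, at 33% of their change in bond order; under 40% counts as early and over 60% as late, so it is early; the per cent of the stretch measures something else, the place on the way. Along the path the bonds change in one stage.

The path goes on beyond the point at 41% of the stretch of the path in which the bonds change: the energy there is still 43.6 kcal/mol above the minimum at the product end of the path. The step has a reaction energy of -24.5 kcal/mol at B3LYP-D3(BJ)/def2-SVP in the gas phase, in electronic energy, between the minima at the two ends of the path.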